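`n1([c:5]([NH:1][C:2](=[O:6])[CH3:3])[c:7](c(c1-c1ccccc1)-c1ccccc1)C#N)C1CCCCC1`

Start with the rings, and count four of them. At the centre you have a pyrrole ring. Its ring nitrogen carries a cyclohexyl ring through a single bond. Walk around from that nitrogen, away from C5, and you meet two neighbouring ring carbons, each bearing a phenyl ring. Next comes C7 with its cyano group, and C5 completes the ring, bonded to both C7 and the ring nitrogen. On C5 hangs the side chain: N1, which holds H1 and an acetyl group made of the carbonyl carbon C2, its oxygen O6 and the methyl carbon C3.

Here is the molecule: `n1([c:5]([NH:1][C:2](=[O:6])[CH3:3])[c:7](c(c1-c1ccccc1)-c1ccccc1)C#N)C1CCCCC1`

No bond forms or breaks: this is a turn around the carbon-nitrogen bond in an N-aryl amide. Look at both ends of the axis C2-N1. At C2 you find O6 and the methyl group, and at N1 you find H1 and the whole substituted pyrrole. On the ring, C5 has the cyano-bearing C7 on one side and the cyclohexyl-bearing ring nitrogen on the other. Energies and coordinates were obtained with OrbMol v2, a neural network potential.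

The drawing leaves several things open, so take them one at a time. Which neighbour of N1 faces O6 at each end of the motion? C5 and H1 trade places: C5 is on the side of O6 in the starting form, H1 in the final form. How does the turn run, seen through the torsions? The torsion angle O6-C2-N1-H1 reads 66° at the top of the barrier, against about -170° in the starting form and about 5° in the final form. In the starting form the torsion O6-C2-N1-C5 is about -15°, at the top of the barrier -62°, in the final form about -175°. And where do those two atoms lie midway? At the top of the barrier C5 and H1 straddle the carbonyl plane and lean toward O6.

What happens to the axis itself? At the top of the barrier C2-N1 is 1.47 Å; it is 1.39 Å in the starting form and 1.38 Å in the final form. Does the carbonyl group respond? At the top of the barrier C2-O6 is 1.20 Å; it is 1.21 Å in the starting form and 1.21 Å in the final form. And its bond to the methyl group? C2-C3 comes to 1.49 Å at the top of the barrier, against 1.51 Å in the starting form and 1.51 Å in the final form. Does N1 keep its shape along the way? The total of the bond angles around N1 is 354° in the starting form, about 335° at the top of the barrier and 360° in the final form. What about the pyrrole ring, hanging on N1-C5? The departure from flat about N1-C5 goes from about 70° in the starting form to about 85° at the top of the barrier and to about 80° in the final form.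

Now, what does the journey cost you? The scale is gas-phase electronic energy, from the starting minimum. The turn demands a climb of 15.7 kcal/mol to the saddle point. The path was followed from one initial conformer. Counted from the start, the final form is 1.0 kcal/mol higher, and going back you pay 14.7 kcal/mol for the reverse step. OrbMol v2 imitates ωB97M-V/def2-TZVPD. Your walk ends at this one pass. Only one of the two ways over the top was computed.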